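`C[C:4]1=[C:5](c2ccc(Cl)cc2)[CH2:8]O[CH2:9]1>>C[c:4]1[c:5](-c2ccc(Cl)cc2)[cH:8]o[cH:9]1.[H][H]`

`C[C:4]1=[C:5](Oc2ccccc2)[CH2:8]O[CH2:9]1>>C[c:4]1[c:5](Oc2ccccc2)[cH:8]o[cH:9]1.[H][H]`

One class holds both reactions shown: taken from left to right as drawn, either one is a loss of dihydrogen from a five-membered ring (a 1,4-elimination across the ring).

The single change between the two structures is the group on C5: the 4-chlorophenyl member carries a 4-chlorophenyl group there, joined through a ring carbon, and the phenoxy member carries a phenoxy group, joined through its oxygen atom. On the left-hand side of each reaction stands one molecule, a five-membered ring made up of C4, C5, C8, C9 and one oxygen atom, which lies between C8 and C9. C4 bears a methyl group, C8 holds H8, C9 holds H9, and C5-C4 is the double bond of the ring. On the right-hand side stand two molecules: a furan ring and dihydrogen. The same bonds change in both reactions. H8-C8 breaks, C9-H9 breaks, and H8-H9 forms as the new bond of the dihydrogen molecule. Within the ring, C5-C4 drops to a single bond, C8-C5 rises to a double bond, and C4-C9 rises to a double bond. On each side the varied group sits on C5, an atom of two of these ring bonds, next to C8, the carbon of the broken H8-C8 bond, and two bonds away from C9.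

Neither the level nor the medium changes: each number is a reaction energy at B3LYP-D3(BJ)/def2-SVP in the gas phase; neither kind of energy has structures of its own: structures and harmonic frequencies are those of B3LYP-D3(BJ)/def2-SVP; both reaction energies are defined alike: the difference between the separate, relaxed molecules of the two sides, with the left-hand side subtracted; lower means further towards the negative; at 1.0 kcal/mol or less apart, two reaction energies are too close to call; a molecule's zero-point-corrected energy takes in, beside the electronic energy, the energy that its harmonic vibrations keep at absolute zero.

For the reaction energy in electronic energy the calculation returns 14.4 kcal/mol for the 4-chlorophenyl member and 15.5 kcal/mol for the phenoxy member: a difference of 1.1 kcal/mol, and the 4-chlorophenyl member lies lower.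

In the zero-point-corrected energy, 6.8 kcal/mol is computed as the reaction energy of the 4-chlorophenyl member, 7.8 kcal/mol as that of the phenoxy member; the two differ by 1.0 kcal/mol: too close to call.

The phenoxy member's reaction energy less the 4-chlorophenyl member's equals the energy of an exchange on paper, in which the phenoxy member's reaction runs forwards and the 4-chlorophenyl member's backwards.

The shifts from electronic energy to the zero-point-corrected energy are -7.6 kcal/mol (the 4-chlorophenyl member) and -7.7 kcal/mol (the phenoxy member); the difference was +1.1 kcal/mol and becomes +1.0 kcal/mol: a change of 0.1 kcal/mol.

The count for this class covers 213 pairs built from 178 reactions: a pair's difference changes by a median of 0.1 kcal/mol, against 7.7 kcal/mol for a reaction energy alone, both as sizes; in eight pairs out of ten the change is 0.1 kcal/mol or less; ranking is possible in electronic energy for 88 pairs: in the zero-point-corrected energy the ranking comes out the same in 80, opposite in none, too close to call in 8; that count includes this pair.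

In the case of one more pair from this class, estimate the difference in the zero-point-corrected energy by the one in electronic energy; eight times out of ten the two lie within 0.1 kcal/mol; of the 88 ranked pairs the ranking survives in 80; for a single reaction energy the median shift is 7.7 kcal/mol, two times the difference's 0.1 kcal/mol or more; agreement between the two settings is counted; the accuracy of the harmonic treatment is a separate matter.

Carried over unchanged, this pair's difference would be off by 0.1 kcal/mol, within the 0.1 kcal/mol allowed; in electronic energy the lower reaction energy belongs to the 4-chlorophenyl member; in the zero-point-corrected energy the call is too close.

How often such an estimate holds was counted on some computed cases of the class; for further cases it may hold less often.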